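The bonds to be made and broken, named by their atom labels, are read from this reaction: `C[S:3]C(F)(F)F.Fc1ccc([C:4](=[O:5])[O:1][OH:2])cc1>>C[S@:3](C(F)(F)F)=[O:2].Fc1ccc([C:4]([OH:5])=[O:1])cc1`. The step drawn here, read from left to right, is an oxidation of a sulfide or thiophene at sulfur by a peracid.

Two bonds have to be made, S3-O2 and H2-O5, and two have to be broken, O2-H2 and O2-O1. The left side holds two molecules. The sulfide `C[S:3]C(F)(F)F` has one sulfur, S3, with two groups on it: a methyl group and a trifluoromethyl group. As drawn, S3 carries no oxygen and no formal charge. The peracid `[O:5]=[C:4]([O:1][OH:2])c1ccc(F)cc1` is built on a six-membered benzene ring, with a fluorine on one ring carbon and the peracid group on the carbon opposite. In that group, C4 is the carbon attached to the ring. It has a double bond to O5 and a single bond to O1. O1 is joined to O2, and O2 carries H2, the one hydrogen outside the ring. The methyl group, the trifluoromethyl group, the fluorine and the ring appear on both sides of the reaction with their bonds unchanged. C4 keeps both of its oxygens, but their bonds to it swap order: O1-C4 rises to a double bond, and C4-O5 drops to a single bond. The products are the sulfoxide `C[S@@:3](=[O:2])C(F)(F)F`, where S3 now bears O2 and is drawn with one configuration, and the carboxylic acid `[O:1]=[C:4]([OH:5])c1ccc(F)cc1`, where O1 is the carbonyl oxygen and O5 bears the former H2.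

Electronic energies in the gas phase, barriers from the separated molecules; both levels on geometries from B3LYP-D3(BJ)/def2-SVP. This step's barrier is 11.9 kcal/mol at B3LYP-D3(BJ)/def2-SVP and 21.6 kcal/mol at ωB97M-V/def2-TZVP: it moves by +9.7 kcal/mol. The class's own record, 68 steps computed alike: a median move of +10.6 kcal/mol, eight of ten from +9.8 kcal/mol to +12.3 kcal/mol: this step lies under the lower end of that span. What to allow for on a next step of this class computed alike: 1.7 kcal/mol around the barrier at B3LYP-D3(BJ)/def2-SVP with the class's median added, as in eight of ten or more of these steps. On this step itself 11.9 kcal/mol with the median added gives 22.5 kcal/mol, 0.9 kcal/mol from the 21.6 kcal/mol at ωB97M-V/def2-TZVP: within that allowance; that allowance is the span's longer side: a step can lie beyond the nearer end of the span and within the allowance; taken as it is, the barrier at B3LYP-D3(BJ)/def2-SVP misses that at ωB97M-V/def2-TZVP by 9.7 kcal/mol; this step is itself among the 68 steps counted.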